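`[CH3:4][OH:1].FC(F)[C:3](C1OCCO1)=[O:6]>>[CH2:4]=[O:1].FC(F)[C@H:3](C1OCCO1)[OH:6]`

`[CH3:4][OH:1].FC(F)[C:3](C1CCCC1)=[O:6]>>[CH2:4]=[O:1].FC(F)[C@@H:3](C1CCCC1)[OH:6]`

As drawn, from left to right, either reaction is an uncatalysed transfer of two hydrogens from an alcohol to a carbonyl group.

The single change: the 1,3-dioxolan-2-yl member carries a 1,3-dioxolan-2-yl group on C3, and the cyclopentyl member carries a cyclopentyl group on that atom. C3 is itself a reacting atom, the one that takes the new bond to the former H4. The rest of the two drawings is identical, except that the product alcohols are drawn with opposite configurations at C3; the hand drawn is arbitrary, as each reaction gives both enantiomers. The 1,3-dioxolan-2-yl group is a five-membered ring of three carbons and two oxygens, attached through the carbon between the two oxygens. The cyclopentyl group is a five-membered ring of carbons alone. Each member's ketone has C3 as its carbonyl carbon and O6 as its carbonyl oxygen, with a difluoromethyl group as the other substituent on C3. The partner in both is methanol: C4 is its carbon, O1 its oxygen, H1 the hydrogen on O1, and H4 one of the three hydrogens on C4. Two bonds form, H4-C3 and H1-O6. Two break, H4-C4 and O1-H1. C4-O1 rises to a double bond and C3-O6 drops to a single bond. The products are formaldehyde and a secondary alcohol whose C3 bears the former H4 and a hydroxyl group made of O6 and the former H1.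

Two barriers that lie 1.0 kcal/mol or less apart count as too close to call; the energies in both media rest on the geometries optimised in the gas phase; either member's barrier starts from the separated molecules; all barriers here are electronic energies from one level, B3LYP-D3(BJ)/def2-SVP.

The 1,3-dioxolan-2-yl member's barrier stands at 13.3 kcal/mol and the cyclopentyl member's at 20.1 kcal/mol in the gas phase: the two lie 6.8 kcal/mol apart, and the 1,3-dioxolan-2-yl member has the lower barrier.

In a conductor-like polarizable continuum model of toluene, the 1,3-dioxolan-2-yl member has a barrier of 15.4 kcal/mol and the cyclopentyl member one of 21.1 kcal/mol, a gap of 5.7 kcal/mol with the 1,3-dioxolan-2-yl member as the lower.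

Going from the gas phase to the conductor-like model of toluene, the barrier of the 1,3-dioxolan-2-yl member moves by +2.1 kcal/mol, that of the cyclopentyl member by +1.0 kcal/mol; the cyclopentyl member's barrier less the 1,3-dioxolan-2-yl member's makes a gap of +6.8 kcal/mol before the change and of +5.7 kcal/mol after, a move of 1.1 kcal/mol.

Taking the counted pairs of the class together, 250 pairs of 226 reactions, the sizes of the moves have these medians: 1.4 kcal/mol for a barrier, 0.2 kcal/mol for a gap; for eight of ten gaps the move is 0.5 kcal/mol or less; the order that is called in the gas phase, in 136 pairs, stands in the conductor-like model of toluene in 121, is turned round in none and is too close to call in 15; this pair is among those counted.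

For a further pair of this class, the gap in the gas phase stands for the gap in the conductor-like model of toluene, give or take 0.5 kcal/mol in eight cases of ten; the barriers themselves move at least twice as far: 1.4 kcal/mol in the median against 0.2 kcal/mol; how true the continuum model is lies outside these numbers.

The gap of this pair moves by 1.1 kcal/mol, which lies beyond the 0.5 kcal/mol that covers eight cases of ten; and the order stands: the lower barrier is the 1,3-dioxolan-2-yl member's in the gas phase and in the conductor-like model of toluene.

How often such an estimate holds was counted on some computed cases of the class; for further cases it may hold less often.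

The gas-phase barriers are better taken from ωB97M-V/def2-TZVP, which on the same geometries gives 23.3 kcal/mol for the 1,3-dioxolan-2-yl member and 29.8 kcal/mol for the cyclopentyl member.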